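`COC(=O)[C@@:5]12C[C@@H]([N+](=O)[O-])[C@@H:1]([CH:6]=[CH:3]1)[O:9][C:4]2=O`

Question: what has to happen to the bonds C5-C4 and C1-O9 in `COC(=O)[C@@:5]12C[C@@H]([N+](=O)[O-])[C@@H:1]([CH:6]=[CH:3]1)[O:9][C:4]2=O>>COC(=O)[C:5]1=[CH:3][CH:6]=[CH:1][C@H]([N+](=O)[O-])C1.O=[C:4]=[O:9]`, what is each molecule on the two sides, and what stands at the reacting atoms?

As drawn, from left to right, this step is a retro-Diels-Alder loss of carbon dioxide from the bicyclic adduct of a 2-pyrone and an alkene.

Answer: C5-C4 breaks and C1-O9 breaks. No pair of atoms that stands apart on the left of the arrow is joined on the right; what is new on the product side are double bonds between atoms that were already neighbours. C5-C3 rises to a double bond, C6-C1 rises to a double bond, and O9-C4 rises to a double bond, while C3-C6 drops to a single bond.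

The reactant `COC(=O)[C@@:5]12[CH:3]=[CH:6][C@@H:1]([O:9][C:4]1=O)[C@H]([N+](=O)[O-])C2` is a bicycle whose two bridgehead atoms, C5 and C1, are linked by three bridges of two atoms each. One bridge is the pair C3 and C6, joined by a double bond. The second is the carbonyl carbon C4 with the ring oxygen O9, a cyclic ester. The third is a methylene group on the C5 side and a carbon bearing a nitro group on the C1 side.

C5 is bonded to four carbons, one of them the carbonyl carbon of a methyl ester group. C1 carries one hydrogen, and C3 and C6 carry one hydrogen each.

One product, `COC(=O)[C:5]1=[CH:3][CH:6]=[CH:1][C@H]([N+](=O)[O-])C1`, is a six-membered carbon ring with two double bonds, and its methyl ester group stands on the doubly bonded C5. The other, `O=[C:4]=[O:9]`, is carbon dioxide, made up of C4, O9 and the carbonyl oxygen that C4 carries in the reactant.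

Both levels are run on one set of geometries, from B3LYP-D3(BJ)/def2-SVP; electronic energies in the gas phase are used throughout; each reaction energy is taken between the separate, relaxed molecules of the two sides.

From B3LYP-D3(BJ)/def2-SVP to B3LYP-D3(BJ)/def2-TZVP this step's reaction energy goes from -10.5 kcal/mol to -17.6 kcal/mol: a shift of -7.1 kcal/mol.

Within the class, over 384 counted steps, the median shift is -6.7 kcal/mol, with eight of ten between -7.5 kcal/mol and -6.2 kcal/mol; among those counted, this step lies inside that span.

Given a further step of the class, its reaction energy at B3LYP-D3(BJ)/def2-SVP less 6.7 kcal/mol stands for the one at B3LYP-D3(BJ)/def2-TZVP, allowing 0.8 kcal/mol, that span's farthest reach from its median; what the margin covers is the shift's spread among the counted steps, not the error of either level.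

For this step the rule yields -10.5 kcal/mol less 6.7 kcal/mol, that is -17.2 kcal/mol; at B3LYP-D3(BJ)/def2-TZVP the calculation gives -17.6 kcal/mol, 0.4 kcal/mol away, inside the margin. On the same geometries the more reliable ωB97M-V/def2-TZVP gives this step a reaction energy of -7.6 kcal/mol.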